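`[Au+:3]<-1(<-[P:2](C2CCCCC2)(C2CCCCC2)c2c(cccc2)-c2c(cccc2OC)OC)<-[C:1](c2cc(ccc2[NH2:4])[C@]23C[C@H](C2)C(NC3=O)=O)#[C:5]1C`

An aryl alkyne with a methyl group on C5 and an amino group, N4, on the ring carbon beside the one bearing C1 is held side-on by gold, with C1 and C5 both bonded to Au3: `[Au+:3]<-1(<-[P:2](C2CCCCC2)(C2CCCCC2)c2c(cccc2)-c2c(cccc2OC)OC)<-[C:1](c2cc(ccc2[NH2:4])[C@]23C[C@H](C2)C(NC3=O)=O)#[C:5]1C>>[Au:3](<-[P:2](c1ccccc1-c1c(cccc1OC)OC)(C1CCCCC1)C1CCCCC1)[C:1]1=[C:5]([NH2+:4]c2c1cc([C@]13C[C@@H](C(=O)NC3=O)C1)cc2)C`.

What happens here is the closure of a five-membered ring by a neighbouring heteroatom on a gold-bound alkyne. At the start Au3 holds a dimethoxybiphenylyl dicyclohexylphosphine. The structures and energies stem from a neural network potential named OrbMol v2. In the drawing C5-N4 forms, and Au3-C5 breaks. The earlier and later steps of the cycle were not computed. The aryl ring also carries, para to N4, a bicyclic imide through its quaternary carbon.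

The forecaster saw the structures, the type of step, the method and a remark on the start, and no number. The forecaster took the electron-rich phosphine for a strong donor that somewhat tempered the electrophilicity of the held alkyne, while its lower dimethoxyaryl ring shielded gold and perhaps offered a weak stabilising contact. It judged that this ligand would hardly disturb the distant ring closure, as gold moved outward, away from the new ring. The attack was read as endo, with N4 reaching C5 across the triple bond and both alkyne carbons ending inside the ring. The short tether, the forecaster reasoned, forced the alkyne to bend strongly and kept the nitrogen off an ideal line of approach, and this was taken as the main cost. It judged the aniline nitrogen a modest nucleophile, its lone pair shared with the ring, and reasoned that the remote imide made it slightly poorer still. Against this, the forecaster reasoned, the positive charge only moved from gold to nitrogen without separating, and the methyl group helped C5 carry positive character. The forecaster therefore settled on a moderate barrier and a mid-to-late saddle point, with the product only modestly downhill and gold slipped well towards C1.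

OrbMol v2 was fitted to ωB97M-V/def2-TZVPD, and a small network taught at this level on similar steps corrected its electronic energies. Zero-point energy is left out of the electronic energies, and the system carries a single positive charge overall, with no counterion. Numbers mean gas-phase electronic energy, measured from the first minimum. The path crosses a saddle point 18.0 kcal/mol above the start. The barrier belongs to a single starting conformer. For the barrier the guess stood at 15.0 kcal/mol, 3.0 kcal/mol too low. The end lies at 0.1 kcal/mol against the start, which counts as level. In the product gold sits on C1 alone, and C1, C5, N4 and two aryl carbons make up the new ring of an indole skeleton, with the methyl group on C5 and both hydrogens still on N4.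

C5-N4 is 2.29 Å at the top of the barrier and 1.53 Å in the final form. The guess for C5-N4 in the transition state, 2.00 Å, was 0.29 Å too short. Au3-C5 is 2.31 Å in the starting form, 2.83 Å at the top of the barrier and 3.13 Å in the final form. The guess of 2.80 Å for Au3-C5 at the saddle was 0.03 Å too short. The remaining distances and angles complete the picture of the metal and the alkyne. At the top of the barrier Au3-C1 comes to 2.11 Å; it is 2.31 Å in the starting form and 2.07 Å in the final form. C1-C5 is 1.22 Å in the starting form, 1.26 Å at the top of the barrier and 1.33 Å in the final form. In the starting form the angle Au3-C1-C5 is 75°, at the top of the barrier 112°, in the final form 133°. At the top of the barrier the angle P2-Au3-C1 is 168°, in the final form 170°. Au3-P2 is 2.31 Å in the starting form, 2.31 Å at the top of the barrier and 2.32 Å in the final form.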